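Which bonds have to be made and broken between the labelled atoms in `CO[C:4](=[CH2:2])/[CH:3]=[CH:5]/CCC/[CH:9]=[CH:1]/C(F)(F)F>>CO[C:4]1=[CH:3][C@@H:5]2CCC[C@H:9]2[C@H:1](C(F)(F)F)[CH2:2]1`, and what sits at each reacting atom?

As drawn, from left to right, this step is an intramolecular Diels-Alder reaction.

C2-C1 and C5-C9 are the two bonds to make, and no pair of atoms bonded on the reactant side comes apart. What is lost is one bond from each of three double bonds: C2-C4 drops to a single bond, C3-C5 drops to a single bond and C1-C9 drops to a single bond. C4-C3, a single bond on the reactant side, rises to a double bond.

The reactant is one open chain that holds both reacting parts. Its diene runs C2, C4, C3, C5: C2 is a methylene end, C4 bears a methoxy group, and C3 and C5 each bear one hydrogen. C5 is joined to C9 through a chain of three methylene groups. C9 carries one hydrogen and is double-bonded to C1, which bears one hydrogen and the trifluoromethyl group.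

The product is an isomer of the reactant with two fused rings. The six-membered ring runs C1, C2, C4, C3, C5, C9, and the five-membered ring consists of C5, C9 and the three methylene groups, with C5-C9 as the shared bond. In the product, C2 is a ring methylene between C1 and C4, the methoxy group stands on C4 at the new double bond, and C5, C9 and C1 are stereocentres, each with one hydrogen.

Electronic energies in the gas phase are used throughout; a reaction energy is the difference between the reactant and the product, each at its lowest located minimum; the geometries come from B3LYP-D3(BJ)/def2-SVP and stay the same at both levels. This step's reaction energy reads -29.2 kcal/mol at B3LYP/def2-SVP and -35.3 kcal/mol at B3LYP-D3(BJ)/def2-SVP; the shift is -6.1 kcal/mol. Among the 360 steps counted for this class, the shift has a median of -5.7 kcal/mol, eight of ten from -7.7 kcal/mol to -2.5 kcal/mol; this step, one of those counted, lies inside that span. On a further step of the class, take 5.7 kcal/mol off its reaction energy at B3LYP/def2-SVP to estimate the one at B3LYP-D3(BJ)/def2-SVP, give or take 3.2 kcal/mol (how far the span above reaches from its median); the margin is on the shift between the two levels alone, not on how accurate either level is. Worked on this step, -29.2 kcal/mol less 5.7 kcal/mol makes -34.9 kcal/mol; the value computed at B3LYP-D3(BJ)/def2-SVP is -35.3 kcal/mol; 0.4 kcal/mol apart, inside the margin.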